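`C[C:1](C)=[O+:4][O-:2]`

Of C1-O2 and C1-O4, which bond has to be made and which has to give up its double bond in `C[C:1](C)=[O+:4][O-:2]>>C[C:1]1(C)[O:4][O:2]1`?

The step drawn here, read from left to right, is a closure of a carbonyl oxide to a dioxirane.

C1-O2 forms, joining the carbon to the terminal oxygen, and C1-O4 drops to a single bond.

What sits at the reacting atoms as drawn? C1 carries two methyl groups besides its double bond to O4. O4 bears the formal positive charge and a single bond to O2, and O2 bears the formal negative charge and has no bond to C1.

What is new in the product? A three-membered ring of C1, O4 and O2 has closed. O4 and O2 are neutral, each bearing two single bonds, and C1 bears two methyl groups and two oxygens.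

Electronic energies in the gas phase, barriers from the reactant at its lowest located minimum; both levels on geometries from B3LYP-D3(BJ)/def2-SVP.

At B3LYP/def2-SVP this step's barrier is 23.8 kcal/mol, at B3LYP-D3(BJ)/def2-SVP 23.7 kcal/mol: a move by -0.1 kcal/mol. In its class 32 steps are computed alike, median move 0.0 kcal/mol; eight of ten moves range from -0.9 kcal/mol to +0.3 kcal/mol: this step lies inside that span. At 0.0 kcal/mol the class's median move adds little, so the allowance matters most; the class's median added to the barrier at B3LYP/def2-SVP estimates the barrier at B3LYP-D3(BJ)/def2-SVP for a next step computed alike, 0.9 kcal/mol being the allowance: eight of ten or more of the steps counted came within the allowance. The bare distance between this step's two barriers is 0.1 kcal/mol; the sum comes to 23.8 kcal/mol with the median, 0.1 kcal/mol away: within the allowance. This step belongs to the 32 steps counted.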